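The bonds to be made and broken can be read off the drawn step, `CC(C)[CH2:5][C:7](=[O:9])[N-:3][N+:8](C)(C)C>>CC(C)[CH2:5][N:3]=[C:7]=[O:9].C[N:8](C)C`: C5-N3 forms, while C5-C7 and N3-N8 break. The methylene carbon C5 starts on the acyl carbon C7 and ends on N3, the nitrogen with the negative formal charge. N8, which carries the positive formal charge and three methyl groups, departs as the neutral amine `CN(C)C`. C7-N3 rises to a double bond, and those two atoms stay joined in `CC(C)CN=C=O`.

As drawn, from left to right, this step is a Curtius-type rearrangement of an N-acyl aminimide, the carbon group passing from the acyl carbon to nitrogen as the tertiary amine leaves.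

The saddle point and the minima on both sides were optimised at B3LYP-D3(BJ)/def2-SVP in the gas phase, and each remaining level is a single point on those geometries. How high is the saddle point at the geometry's own level, and where do the products lie? What do the other levels give for this same saddle point?

The geometry's own level comes first. What follows is electronic energy at B3LYP-D3(BJ)/def2-SVP in the gas phase wherever nothing else is named, with each barrier counted from the reactant at its lowest located minimum. For the climb from `CC(C)CC(=O)[N-][N+](C)(C)C` to the saddle point, the calculation finds a barrier in electronic energy above the reactant at its lowest located minimum at B3LYP-D3(BJ)/def2-SVP in the gas phase that comes to 32.5 kcal/mol. The step as a whole has a reaction energy in electronic energy between the separate, relaxed molecules of the two sides at B3LYP-D3(BJ)/def2-SVP in the gas phase that comes to -18.2 kcal/mol.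

Which values belong to B3LYP-D3(BJ)/6-31G(d), where the basis set is exchanged? The single point on this saddle point brings a barrier in electronic energy above the reactant at its lowest located minimum at B3LYP-D3(BJ)/6-31G(d)//B3LYP-D3(BJ)/def2-SVP in the gas phase that comes to 31.1 kcal/mol. For the step as a whole there is a reaction energy in electronic energy between the separate, relaxed molecules of the two sides at B3LYP-D3(BJ)/6-31G(d)//B3LYP-D3(BJ)/def2-SVP in the gas phase that comes to -15.2 kcal/mol. In electronic energy in the gas phase, the change from B3LYP-D3(BJ)/def2-SVP to B3LYP-D3(BJ)/6-31G(d)//B3LYP-D3(BJ)/def2-SVP lowers the barrier, counted from the reactant at its lowest located minimum, by 1.4 kcal/mol.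

Which values belong to B3LYP/6-31G(d), the same basis set with the dispersion term taken away? Here the saddle point comes out with a barrier in electronic energy above the reactant at its lowest located minimum at B3LYP/6-31G(d)//B3LYP-D3(BJ)/def2-SVP in the gas phase that comes to 29.5 kcal/mol. Between the two sides of the step lies a reaction energy in electronic energy between the separate, relaxed molecules of the two sides at B3LYP/6-31G(d)//B3LYP-D3(BJ)/def2-SVP in the gas phase that comes to -22.7 kcal/mol. In electronic energy in the gas phase, the change from B3LYP-D3(BJ)/def2-SVP to B3LYP/6-31G(d)//B3LYP-D3(BJ)/def2-SVP lowers the barrier, counted from the reactant at its lowest located minimum, by 3.0 kcal/mol.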